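Reading `COc1cccc(/[CH:2]=[CH:7]/[CH2:3][N:1]=[N+:8]=[N-:5])c1>>COc1cccc([C@H:2]([CH:7]=[CH2:3])[N:5]=[N+:8]=[N-:1])c1` from left to right, N5-C2 forms. On the same reading, N1-C3 breaks. The step drawn here, read from left to right, is a [3,3]-sigmatropic shift of an allylic azide (Winstein rearrangement).

The reactant is a primary allylic azide: a three-carbon chain runs from C2 through C7 to C3, with the azide group on the methylene carbon C3 and an aryl ring on C2. That ring is a benzene ring with a methoxy group meta to the chain. The product is an isomer of the reactant, a secondary allylic azide, in which the azide group stands on C2 and C3 is the terminal carbon of a vinyl group. C7-C2 drops to a single bond, and C3-C7 rises to a double bond. C2 belongs to a double bond drawn trans in the reactant and is a stereocentre in the product, drawn as one enantiomer. In the reactant, N1 is the azide nitrogen bonded to carbon, and N5 is the terminal nitrogen with the formal negative charge. In the product, the two nitrogens have exchanged these roles: N5 is bonded to carbon, and N1 is the terminal nitrogen with the formal negative charge.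

Each reaction energy is the difference between the reactant and the product, each at its lowest located minimum: what the product side has, less what the reactant side has; the class is one in which one molecule becomes another; the geometries, the harmonic frequencies and the energies all come from one level, B3LYP-D3(BJ)/def2-SVP in the gas phase. In electronic energy the reaction energy is 3.5 kcal/mol, with zero-point energy 3.1 kcal/mol: this step's correction comes to -0.4 kcal/mol. Every vibration keeps some energy even at absolute zero, its zero-point energy; the number of molecules stays the same, so no free motion is traded for vibration: the correction comes from vibrations that have grown stiffer or softer. Taking every class together, over 14,077 computed steps in which one molecule becomes another, none larger than 26 non-hydrogen atoms, the corrections have their median at 0.0 kcal/mol; -0.9 kcal/mol to +1.8 kcal/mol holds four in five; for a step whose class is not counted, that gives: the electronic reaction energy as it stands, margin 1.8 kcal/mol. Narrowed to this class (108 counted steps) the median correction is -0.5 kcal/mol and four in five fall between -0.9 kcal/mol and -0.3 kcal/mol; this step's own correction lies inside that range. With the class known, take 0.5 kcal/mol off a further step's electronic reaction energy to get the one with zero-point energy, with a margin of 0.4 kcal/mol, that range's farthest reach from its median; the two margins come from how far the corrections scatter; the error of the level itself is in neither. Worked on this step, the rule by the count of molecules keeps 3.5 kcal/mol; computed: 3.1 kcal/mol; 0.4 kcal/mol apart, inside the count's margin of 1.8 kcal/mol. The class's rule on this step: 3.5 kcal/mol less 0.5 kcal/mol gives 3.0 kcal/mol, 0.1 kcal/mol from the computed 3.1 kcal/mol, inside the class's margin of 0.4 kcal/mol; on this step the class's rule is the closer of the two.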